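The ring of `Clc1ccccc1-[c:8]1[n:7][n:11][cH:2][n:4][n:10]1` holds four nitrogens and two carbons: C8 bears a chlorophenyl group and C2 bears hydrogen. Its partner is a terminal alkyne, `[CH:1]#[C:3]OC` in one member and `[CH:1]#[C:3]C` in the other. In both alkynes C1 bears hydrogen, and C3 bears the group that varies, methoxy or methyl. The reaction as drawn is `Clc1ccccc1-[c:8]1[n:7][n:11][cH:2][n:4][n:10]1.CO[C:3]#[CH:1]>>CO[C:3]1=[CH:1][C@H:2]2[N:11]=[N:7][C@:8]1(c1ccccc1Cl)[N:10]=[N:4]2`. Two bonds form, C8-C3 and C2-C1, and the varied group stands directly on an atom that gains a bond. In the drawn product, N7-N11 and N10-N4 rise to double bonds, while C8-N7, C8-N10, N11-C2 and N4-C2 drop to single bonds and C1-C3 drops from a triple to a double bond.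

The forecaster assumed that a ring with four nitrogens would react best with an electron-rich partner. It reasoned that the oxygen lone pair of the methoxy group would push electron density onto C1. The forecaster thought this would raise the filled frontier orbital of the alkyne considerably. It judged that the methyl group would donate only weakly. The forecaster concluded that the methoxy member would have the lower barrier and that the gap would be a clear one.

Here the level is ωB97M-V/def2-TZVP//B3LYP-D3(BJ)/def2-SVP in the gas phase, energies are told in electronic energy and a barrier is measured from the separated molecules, save where something else is named. The blind forecast that the methoxy member would have the lower barrier holds: the barrier in electronic energy above the separated molecules at ωB97M-V/def2-TZVP//B3LYP-D3(BJ)/def2-SVP in the gas phase for the methyl member, 16.6 kcal/mol, is higher than that for the methoxy member, 14.1 kcal/mol. On the size of the gap, the blind forecast of 6.0 kcal/mol for the gap by which the methoxy member would lie below the other, both barriers taken in electronic energy above the separated molecules at ωB97M-V/def2-TZVP//B3LYP-D3(BJ)/def2-SVP in the gas phase, came out 3.5 kcal/mol too large. Between the two members, the barrier in electronic energy above the separated molecules at ωB97M-V/def2-TZVP//B3LYP-D3(BJ)/def2-SVP in the gas phase of the methoxy member lies 2.5 kcal/mol below that of the methyl member.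

Now the transition states. Bond orders are Wiberg bond orders in the IAO basis and charges are IAO charges, at B3LYP-D3(BJ)/def2-SVP. The transition state is early in both members, and the two members are about the same in the mean share of their change in bond order that the two forming bonds have made and the charge on C2, all at the transition state. The next bond to ask about is C8-C3, the one that reaches the carbon with the varied group. At the transition state of the methoxy member, C8-C3 is less advanced than C2-C1, and at the transition state of the methyl member, C8-C3 is less advanced than C2-C1. How evenly do the two forming bonds change? The synchronicity at the transition state of the methoxy member, 0.51, is smaller than that at the transition state of the methyl member, 0.71.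

The step ends in `COC1=C[C@H]2N=N[C@]1(c1ccccc1Cl)N=N2` for the methoxy member and in `CC1=C[C@H]2N=N[C@]1(c1ccccc1Cl)N=N2` for the methyl member. Between these ends, the reaction energy in electronic energy between the separate, relaxed molecules of the two sides at ωB97M-V/def2-TZVP//B3LYP-D3(BJ)/def2-SVP in the gas phase for the methoxy member, -49.5 kcal/mol, is lower than that for the methyl member, -40.0 kcal/mol. The barriers also come in a second set of energies: the barrier in electronic energy above the separated molecules at B3LYP-D3(BJ)/def2-SVP in the gas phase for the methoxy member, 7.5 kcal/mol, is lower than that for the methyl member, 10.6 kcal/mol.

The two alkyne carbons remain. At the carbon that bears the varied group, the charge on C3 at the transition state of the methoxy member, 0.22 e, is more positive than that at the transition state of the methyl member, 0.04 e. At the terminal carbon, the charge on C1 at the transition state of the methyl member, -0.21 e, is more positive than that at the transition state of the methoxy member, -0.27 e. How does the charge on C1 at the transition state go with the barrier in this pair?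

In this pair the lower barrier in electronic energy above the separated molecules at ωB97M-V/def2-TZVP//B3LYP-D3(BJ)/def2-SVP in the gas phase goes with the more negative charge on C1 at the transition state.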